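The structure `O=[N+]([O-])[C:3]1=[CH:4][C@@H:9]2[CH:5]=[CH:2][C@H:8]1O2` carries one substituent, a nitro group, and it stands on C3. C3 is doubly bonded to C4, which bears a hydrogen atom. Next to these two alkene carbons sit the bridgehead carbons: C8 is bonded to C3, C9 is bonded to C4, and a single oxygen atom bridges C8 and C9. The second alkene, C2 and C5, links the same two bridgeheads, with C2 on C8 and C5 on C9, and it bears hydrogen atoms alone. Each bridgehead holds two carbon-carbon single bonds, one toward each alkene.

Which pair of bonds can go? Two bonds break on either path, and the fork lies in which two-carbon bridge leaves. On path 2, C9-C4 breaks and C8-C3 breaks. C3 and C4 depart with the nitro group as `C#C[N+](=O)[O-]`, and C8, C2, C5, C9 and the oxygen atom stay behind as `[cH:2]1[cH:5][cH:9]o[cH:8]1`. On path 1, C9-C5 breaks and C8-C2 breaks. C2 and C5 depart as `C#C`, and the nitro group stays on the ring that remains, `O=[N+]([O-])c1ccoc1`.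

What would one anticipate from the structures alone? The forecaster reasoned that each barrier could be read as the reverse of a cycloaddition. It thought that furan and nitroacetylene would be an easy pair to join, and it thought that the nitrofuran and acetylene would be a very difficult pair. The forecaster argued that the nitro group on C3 would delocalize the radical or anionic character developing at that end of a breaking bond on path 2. It reasoned that the breaking bonds of path 1 would have no such stabilizing group, and that the nitro group on the forming diene would be only weakly helpful. The forecaster expected that path 2 would have the lower barrier, and it guessed a figure for the gap.

For the energies, unless something else is named, an energy here is an electronic energy at ωB97M-V/def2-TZVP on geometries from B3LYP-D3(BJ)/def2-SVP in the gas phase, and a barrier is counted from the reactant at its lowest located minimum. The blind forecast that path 2 would have the lower barrier does not hold: the barrier in electronic energy above the reactant at its lowest located minimum at ωB97M-V/def2-TZVP//B3LYP-D3(BJ)/def2-SVP in the gas phase on path 2, 46.9 kcal/mol, is higher than that on path 1, 40.8 kcal/mol. The blind forecast of 5.0 kcal/mol for the gap by which path 2 would lie below the other, both barriers taken in electronic energy above the reactant at its lowest located minimum at ωB97M-V/def2-TZVP//B3LYP-D3(BJ)/def2-SVP in the gas phase, came out 11.1 kcal/mol too large.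

How do the two paths stand once both barriers are in hand? Side by side, path 1 is favoured over path 2, of the paths computed, and the barrier in electronic energy above the reactant at its lowest located minimum at ωB97M-V/def2-TZVP//B3LYP-D3(BJ)/def2-SVP in the gas phase of path 1 lies 6.1 kcal/mol below that of path 2.

The next question concerns the transition states themselves. Bond orders are Wiberg bond orders in the IAO basis, at B3LYP-D3(BJ)/def2-SVP. How far have the breaking bonds come at each saddle point? Take the bonds to C3 and C4 on the route that expels the nitro-bearing bridge: C9-C4 has made 59% of its change in bond order at the transition state of path 2, and C8-C3 has made 68% of its change in bond order. On the other route the bonds to C2 and C5 are the ones at stake: C9-C5 has made 65% of its change in bond order at the transition state of path 1, and C8-C2 has made 53% of its change in bond order. The two paths are about the same in the mean share of their change in bond order that the two breaking bonds have made and the synchronicity, all at the transition state.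

A second pair of barriers stands beside these: the barrier in electronic energy above the reactant at its lowest located minimum at B3LYP-D3(BJ)/def2-SVP in the gas phase on path 1, 35.5 kcal/mol, is lower than that on path 2, 40.6 kcal/mol.

One question remains: what lies past each transition state, with the fragments apart? The reaction energy in electronic energy between the separate, relaxed molecules of the two sides at ωB97M-V/def2-TZVP//B3LYP-D3(BJ)/def2-SVP in the gas phase on path 1, 15.6 kcal/mol, is lower than that on path 2, 31.7 kcal/mol.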